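`CCC(=O)c1ccc[c:5]([O:6][C:9](SC)=[S:2])c1`

On the left of the drawing, the ring carbon C5 carries O6, and O6 is joined to C9, a carbon that bears a methylthio group and a double bond to S2: `CCC(=O)c1ccc[c:5]([O:6][C:9](SC)=[S:2])c1>>CCC(=O)c1ccc[c:5]([S:2][C:9](SC)=[O:6])c1`.

The step drawn here, read from left to right, is a 1,3 shift of an aryl group from oxygen to sulfur in O-aryl thiono compounds.

The left-hand molecule is an aryl ester of a dithiocarbonic acid, with the ring tied to the rest through oxygen and S2 standing at the end of the chain, bonded to C9 alone. The right-hand molecule is its isomer, a dithiocarbonate with the ring tied on through sulfur and a carbonyl group at C9. There, S2 has two carbon neighbours, C5 and C9, and O6 is bonded to C9 alone. On the ring, C5 has a carbon bearing hydrogen on each side. The ring's other substituent is a propanoyl group, which makes the left-hand molecule an ethyl aryl ketone as well, and one ring carbon lies between the point where that group is attached and C5, a meta relation. The new bond on the product side is C5-S2, and the bond that is gone is C5-O6. At C9, O6-C9 rises to a double bond and C9-S2 drops to a single bond. On the left, C9 carries a singly bonded oxygen, a singly bonded sulfur and a doubly bonded sulfur; on the right, it carries two singly bonded sulfur atoms and a doubly bonded oxygen.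

The geometries come from B3LYP-D3(BJ)/def2-SVP and stay the same at both levels; reaction energies are differences between the reactant and the product, each at its lowest located minimum; the comparison is of electronic energies in the gas phase. The reaction energy of this step is -13.6 kcal/mol at B3LYP-D3(BJ)/def2-SVP, -15.2 kcal/mol at ωB97M-V/def2-TZVP: a shift of -1.6 kcal/mol. Over 253 counted steps of this class, the median shift is -1.4 kcal/mol and eight of ten fall between -1.9 kcal/mol and -1.0 kcal/mol; this step is among those counted and lies inside that span. For a further step of this class, take 1.4 kcal/mol off its reaction energy at B3LYP-D3(BJ)/def2-SVP to estimate the one at ωB97M-V/def2-TZVP, usually to within 0.5 kcal/mol (how far that span reaches from its median); such a margin covers the move from one level to the other and says nothing of the error left at the second. On this step: -13.6 kcal/mol less 1.4 kcal/mol gives -15.0 kcal/mol, against -15.2 kcal/mol at ωB97M-V/def2-TZVP; the two values lie 0.2 kcal/mol apart, inside the margin; the rule aside, 1.6 kcal/mol separates the value at B3LYP-D3(BJ)/def2-SVP from the value at ωB97M-V/def2-TZVP.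

How often such an estimate holds was counted on some computed cases of the class; for further cases it may hold less often.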